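The forecaster thought the alkyne in `CS[C@@]1(C[C:6]#[CH:5])CC[C@H]2N([C@H](CC[C@@H]2C)c2ccccc2)[C@H]1O.C(c1ccc(F)cc1)[N:1]=[N+:3]=[N-:7]>>c1cccc(c1)[C@H]1CC[C@H](C)[C@H]2CC[C@]([C@@H](N12)O)(C[c:6]1[n:7][n:3][n:1]([cH:5]1)Cc1ccc(F)cc1)SC` unactivated. As drawn, the step is a cycloaddition of an azide to a terminal alkyne that gives the 1,4-triazole. The forecaster saw the structures, the changing bonds, the method and what was asked, and no number. In the drawing, C5 carries hydrogen, and C6 is bonded to a methylene group that joins it to a ring carbon bearing sulfur. N1 carries the fluorobenzyl group, and N7 is the terminal nitrogen of the azide. C5-N1 and C6-N7 form in the same step. The product holds a five-membered ring of three nitrogens and two carbons.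

The forecaster reasoned that the thioether centre would pull on the alkyne only weakly. The forecaster judged that the methylene group would insulate the fluorinated ring from the azide. The fluorobenzyl group should therefore change the electronics of the azide very slightly. The barrier should then be close to that of a simple alkyl azide adding to a simple terminal alkyne. The forecaster reasoned that the cost of bending the azide and the alkyne out of linearity would dominate that barrier, and polarisation should help only slightly. The forecaster argued that weak contacts between the aromatic ring and the bicyclic framework might stabilise the partners lying side by side, and that part of this gain would be lost at the transition state. The forecaster concluded that this loss would raise the barrier. For the forming bonds, the forecaster reasoned that C5 could approach N1 freely, so C5-N1 should be the shorter of the two at the saddle point. The forecaster expected C6-N7 to be the longer of the two because C6 bore the substituent.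

Behind the energies and structures stands OrbMol v2, which is a neural network potential. The potential aims to copy ωB97M-V with def2-TZVPD. A small network taught on like steps at the potential's target DFT level corrected geometries and energies alike. Gas-phase electronic energy is meant, counted from the complex of both partners. For this step the computation shows a 23.7 kcal/mol barrier. The blind forecast of 22.5 kcal/mol for the barrier lies 1.2 kcal/mol under the calculated value. The overall step has an energy change of -73.3 kcal/mol from one end of the path to the other. The product has a C5-N1 length of 1.35 Å in the path's last minimum and a C6-N7 distance of 1.36 Å at the product end. The start is one located arrangement of the partners, in one conformer, which need not be the lowest.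

The saddle point comes next. GFN2-xTB yielded charges and Wiberg bond orders. Among the bonds of the two reactants, the computed structure has a bond order of 2.58 for C5-C6 at the saddle point, a bond order of 1.47 for N1-N3 and a bond order of 2.06 for N3-N7. The forming bonds have a bond order of 0.24 for C5-N1 and a bond order of 0.26 for C6-N7. The optimised geometry has C5-N1 at 2.17 Å in the transition state. The forecast of 2.06 Å for C5-N1 is 0.11 Å shorter than the calculated value. The second forming bond shows a C6-N7 length of 2.16 Å at the saddle point. The forecast of 2.19 Å for C6-N7 is 0.03 Å longer than the calculated value.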